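`CC(=O)[C:1]#[N+:4][N-:7]C.c1coc([CH:9]=[O:5])n1`

The ring of atoms in which the bonds change is made of C1, N4, N7, C9 and O5, five atoms drawn from two molecules: `CC(=O)[C:1]#[N+:4][N-:7]C.c1coc([CH:9]=[O:5])n1>>CC(=O)[C:1]1=[N:4][N:7](C)[C@@H:9](c2ncco2)[O:5]1`.

As drawn, from left to right, this step is a 1,3-dipolar cycloaddition of a nitrile imine to a carbonyl group.

What are the two molecules on the left? The nitrile imine `C[N-:7][N+:4]#[C:1]C(C)=O` has a triple bond C1-N4, a formal positive charge on N4 and a formal negative charge on N7. An acetyl group stands on C1, and a methyl group stands on N7. The aldehyde `[O:5]=[CH:9]c1ncco1` has C9 as its carbonyl carbon and O5 as its carbonyl oxygen. C9 carries one hydrogen and an oxazole ring, joined through the ring carbon that lies between the ring oxygen and the ring nitrogen.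

What stands on the right? One molecule, `CC(=O)[C:1]1=[N:4][N:7](C)[C@@H:9](c2ncco2)[O:5]1`, in which C1, N4, N7, C9 and O5 make up a closed ring.

Which bonds are new? Two bonds form: C1-O5 and N7-C9.

Which bonds have lost order as drawn? The triple bond C1-N4 is a double bond in the product, and the double bond O5-C9 drops to a single bond. The formal charges on N4 and N7 are gone from the product.

What has become of C9? It is a stereocentre in the product, drawn with one defined configuration.

The two reaction energies told here are taken between the separate, relaxed molecules of the two sides, as the product side's energy less the reactant side's; the class is one in which two molecules become one; energies, geometries and harmonic frequencies alike come from B3LYP-D3(BJ)/def2-SVP, gas phase; each species counts as an ideal gas at 1 atm, 298.15 K.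

The electronic reaction energy of this step, -49.3 kcal/mol, becomes -30.7 kcal/mol in free energy: the correction amounts to +18.6 kcal/mol.

Two molecules end as one, so free motion has turned into vibration: the entropy term alone comes to +15.4 kcal/mol; the rest of the correction, +3.2 kcal/mol, is zero-point energy and thermal enthalpy.

Over 22,021 computed steps of every class in which two molecules become one (up to 28 non-hydrogen atoms), the correction has a median of +18.1 kcal/mol, and four in five lie between +16.1 kcal/mol and +19.7 kcal/mol; for a similar step of a class not counted here: add 18.1 kcal/mol to its electronic reaction energy; margin 2.0 kcal/mol. That margin comes from the classes counted, most of them cycloadditions, and does not hold for every class: many steps that join two molecules add only about 15 kcal/mol.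

Set apart as this class, 67 counted steps show a median correction of +19.0 kcal/mol, with +17.7 kcal/mol to +20.1 kcal/mol for four in five; this step's own correction lies inside that range.

To estimate the reaction energy in free energy of a further step of this class, add 19.0 kcal/mol to its electronic reaction energy and allow 1.3 kcal/mol, as far as that range reaches from the median; what the margin covers is the correction's spread, not the error of a reaction energy.

Worked on this step, the rule by the count of molecules gives -31.2 kcal/mol; computed: -30.7 kcal/mol; 0.5 kcal/mol apart, inside the count's margin of 2.0 kcal/mol.

With the class known, -49.3 kcal/mol plus 19.0 kcal/mol comes to -30.3 kcal/mol, which leaves 0.4 kcal/mol to the computed -30.7 kcal/mol, inside the class's margin of 1.3 kcal/mol; on this step the class's rule is the closer of the two.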